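The bond to be made in `O=[N+]([O-])c1ccc([C:5](=[O:7])/[CH:4]=[C:6](/C(F)(F)F)[O:2][SiH3:1])cc1>>O=[N+]([O-])c1ccc(/[C:5]([O:7][SiH3:1])=[CH:4]/[C:6](C(F)(F)F)=[O:2])cc1` is O7-Si1, and the bond to be broken is O2-Si1. The step drawn here, read from left to right, is a 1,5-shift of a silyl group between the two oxygens of a silyl enol ether of a 1,3-dicarbonyl compound.

The reactant is a silyl enol ether on its C6 side and a ketone on its C5 side. O2 is attached to C6 and carries the silyl group, whose silicon, Si1, bears three hydrogens. C6 is joined by a double bond to C4, and C4 is joined by a single bond to C5, which holds O7 as a carbonyl oxygen. The five atoms O2, C6, C4, C5 and O7 thus make up an open chain with an oxygen at each end, and Si1 stands on one of those two oxygens. In the product, Si1 stands on the other one. O7-Si1 forms and O2-Si1 breaks, so the silyl group passes from one end of the chain to the opposite end. Four further bonds change in the drawn structures. C5-C4 rises to a double bond, and C6-O2 rises to a double bond. O7-C5 drops to a single bond, and C4-C6 drops to a single bond. The carbonyl group of the product therefore lies at C6, and its carbon-carbon double bond lies between C4 and C5. Reactant and product hold the same atoms, so the two are isomers.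

The groups at the reacting atoms stay where they are. C6 bears a trifluoromethyl group in both structures, and C5 bears a phenyl ring with a nitro group para to C5. The silyl group thus leaves the oxygen on the carbon with the trifluoromethyl group and arrives at the oxygen on the carbon with the nitrophenyl group. The ketone of the reactant is an aryl ketone, and the ketone of the product is a trifluoromethyl ketone. The nitro group is drawn with a positive nitrogen and a negative oxygen, and the molecule as a whole is neutral on each side. C4 carries one hydrogen and lies between C5 and C6 in both structures.

Counted from the minimum at the reactant end of the path, the energies are electronic, at B3LYP-D3(BJ)/def2-SVP in the gas phase; how far a bond has come is measured by the share made of its change in Wiberg bond order from end to end of the path. The barrier comes to 6.6 kcal/mol, the reaction energy to +0.8 kcal/mol. The saddle point in numbers: O7-Si1 1.92 Å (bond order 0.46) and O2-Si1 1.91 Å (bond order 0.46). 50%: so far, on the mean, the two forming and breaking bonds have come at the saddle point; over 31 steps of the class, computed alike, the median is 50%, and the middle eight tenths run from 49% to 50%: this step lies at the upper edge of that span, within a point of its end. Up to a reaction energy of +0.7 kcal/mol, their median, these steps make up the less uphill half, with saddle points at a median of 49%; the other half at 50%: within a point of each other: in this class the two halves do not part; this step is of the more uphill half. Its class beside two others computed alike, in the order of their median reaction energies; each gives that median and the median of how far the bonds have come at the saddle points: an allylboration of an aldehyde, 88 steps: -35.9 kcal/mol, 38%; a 1,3-dipolar cycloaddition of an azide to an alkene, 470 steps: -20.4 kcal/mol, 35%; this step's class, 31 steps: +0.7 kcal/mol, 50%. Eight of ten or more of the steps of this step's class keep within one point of its median; allow for as much on a next step of the class.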